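I start with the drawing: `O=C(c1ccccc1)/[CH:1]=[CH:2]/c1cccnc1.C1[CH:4]=[CH:5][CH:9]=[CH:8]1.O=c1c(Nc2ccccc2)c(Nc2ccccc2)c1=O>>O=C(c1ccccc1)[C@@H:1]1[C@@H:2](c2cccnc2)[C@@H:4]2C[C@H:8]1[CH:9]=[CH:5]2.O=c1c(Nc2ccccc2)c(Nc2ccccc2)c1=O`. C1 carries a benzoyl group. C2 carries a pyridine ring. These two are the alkene carbons of the substrate. C4 and C8 are the outer carbons of the diene unit in the cyclopentadiene. Each is bonded to the ring methylene. C5 and C9 sit between them, bonded to each other. The diphenylsquaramide stands on both sides of the arrow, drawn the same.

This is a Diels-Alder reaction of an unsaturated carbonyl compound with a squaramide beside it.

C2-C4 has to form. C1-C8 has to form as well. C1-C2 falls to a single bond. C4-C5 and C9-C8 each drop to a single bond. C5-C9 becomes double.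

What would one expect from that? I bring in a blind forecast here. The forecaster had the drawings, the bonds that change, the method and what was asked, and no number. The forecaster reasoned that the diphenylsquaramide would bind the ketone oxygen through two nitrogen-hydrogen groups. It reasoned that this contact would polarise the alkene and make C2 the electrophilic end. The forecaster expected C4 to attack C2 first. It expected an asynchronous transition state, with C2-C4 short and C1-C8 long. For the barrier, the forecaster expected cyclopentadiene to be very reactive, locked in the required shape. It argued that the substituents on both alkene carbons and the conjugation partly lost on reaction would raise the cost. It expected the contact with the diphenylsquaramide to lower the cost again. From that balance the forecaster guessed one figure for each distance and one for the barrier. Both energies and geometries were produced by OrbMol v2 (a neural network potential). The potential aims to copy ωB97M-V with def2-TZVPD. A small network taught on related steps at the potential's target DFT level corrected geometries and energies alike.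

Now the saddle point itself. The optimised structure has 2.06 Å for C2-C4 and 2.42 Å for C1-C8 in the transition structure. Take the bond at C4: the guess of 2.05 Å for C2-C4 came out 0.01 Å too short. The forecast of 2.60 Å for C1-C8 ended up 0.18 Å too long.

I need a measure for the bonds: GFN2-xTB yielded the Wiberg bond orders. The forming bonds come with a bond order of 0.38 for C2-C4 at the saddle point and a bond order of 0.21 for C1-C8. The bonds drawn double in the reactants show a bond order of 1.39 for C1-C2, a bond order of 1.41 for C4-C5 and a bond order of 1.51 for C9-C8. The bond drawn single between the two ring alkenes shows a bond order of 1.39 for C5-C9.

How high is the climb? I fix the terms: barriers are counted from the minimum at the start of the path, in gas-phase electronic energy; at the reactant end the molecules lie together as one complex. The climb comes out as an 18.7 kcal/mol barrier. The blind guess of 16.0 kcal/mol for the barrier turned out 2.7 kcal/mol too low. Where does the step finish? It closes with a -17.6 kcal/mol reaction energy between the path's two minima, where the products stay together as one complex. One conformer and arrangement of the partners was followed, and a lower one may exist. Not drawn is a hydrogen bond at all three points, from a hydrogen on nitrogen of the diphenylsquaramide to a carbonyl oxygen (two bonds from C1). Not drawn is a hydrogen bond at all three points, from another hydrogen on nitrogen of the diphenylsquaramide to a carbonyl oxygen (two bonds from C1). The carbonyl group on the alkene lies away from the diene (exo), and the other approach is not told here.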